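Which groups sit on or next to the reacting atoms of `C[C:2]([CH3:9])=[C:3](C(F)(F)F)[CH:4]=[O:5]>>C[C:2](=[CH2:9])/[C:3](C(F)(F)F)=[CH:4]\[OH:5]`? C9 is a methyl carbon on C2, and it holds H9, the hydrogen that moves. C2 bears a second methyl group and is double-bonded to C3. C3 bears the trifluoromethyl group and C4, and C4 bears one hydrogen and a double bond to O5.

As drawn, from left to right, this step is a [1,5] sigmatropic shift of hydrogen from a methyl group, cis to the carbonyl group, to the oxygen of an enone or enal, giving a dienol.

Which bonds change, and between which atoms? The H9-C9 bond breaks and the H9-O5 bond forms. Between those two ends, C2-C9 rises to a double bond, C2-C3 drops to a single bond, C3-C4 rises to a double bond and C4-O5 drops to a single bond.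

What do the two end atoms bear in the product, `[CH2:9]=[C:2](C)/[C:3](=[CH:4]\[OH:5])C(F)(F)F`? C9 is now a methylene end on C2, and O5 is now the oxygen of a hydroxyl group on C4.

The geometries come from B3LYP-D3(BJ)/def2-SVP; the barriers, electronic energies in the gas phase, count from the reactant at its lowest located minimum.

23.9 kcal/mol at B3LYP/def2-SVP, 23.7 kcal/mol at B3LYP-D3(BJ)/def2-SVP: this step's barrier moves by -0.2 kcal/mol between the two. The 225 steps of its class computed alike show -0.3 kcal/mol in the median for that change, eight of ten between -0.6 kcal/mol and +0.2 kcal/mol: this step lies inside that span. The class's median move is small, -0.3 kcal/mol, so it is the allowance that counts; the barrier at B3LYP-D3(BJ)/def2-SVP of a next step computed alike is estimated by its barrier at B3LYP/def2-SVP with the class's median added, give or take 0.5 kcal/mol: no fewer than eight of ten counted steps lay within the allowance. Left as they are, this step's two barriers are 0.2 kcal/mol apart; the median puts the sum at 23.6 kcal/mol, a distance of 0.1 kcal/mol: within the allowance. This step belongs to the 225 steps counted.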